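Student: Take `C[N:1](C/[C:2](N)=[CH:6]/O)[CH:4]=O>>C[N:1]1C[C@@:2]1(N)[C@H:6](O)[CH:4]=O`. Which bonds have to be made and broken here, and what barrier does the step have in two kinds of calculation?

Tutor: Two bonds have to be made, C4-C6 and N1-C2, and one has to be broken, N1-C4, and C2-C6 drops to a single bond. What changes in this step is this: a carbon-carbon bond forms, a carbon-nitrogen bond forms, a carbon-nitrogen bond breaks and a carbon-carbon double bond becomes a single bond; the class of this step holds steps that start from one molecule, taken from two public data sets and computed anew, that share one pattern of such changes with it. In the steps of one class the same bonds change and the same ones share an atom; the members have at most 10 non-hydrogen atoms.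

Start the reading of the reactant at its nitrogen. N1 is the nitrogen of a tertiary formamide: it bears a methyl group, the formyl carbon C4 and a methylene group that links it to C2. C4 carries a carbonyl oxygen and one hydrogen. C2 is one end of a carbon-carbon double bond and bears an amino group as well as the methylene group. C6, the other end of that double bond, bears a hydroxyl group and one hydrogen. The reacting atoms N1, C2, C6 and C4 form a ring of four atoms at the saddle point.

The product is an aziridine: its three-membered ring is made of N1, the methylene carbon and C2. C2 now bears the amino group and C6 outside the ring, and C6 now bears the formyl carbon C4 beside its hydroxyl group and hydrogen.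

Both barriers are electronic energies in the gas phase, counted from the minimum at the reactant end of the path, on geometries from B3LYP-D3(BJ)/def2-SVP. The barrier of this step: 59.9 kcal/mol at M06-2X/def2-TZVP; 57.7 kcal/mol at ωB97M-V/def2-TZVP; the move, -2.2 kcal/mol. Over 182 steps of the class, computed alike, that change has a median of -1.1 kcal/mol; its middle eight tenths run from -2.2 kcal/mol to -0.2 kcal/mol: this step lies at the lower edge of that span. For a next step computed alike expect the barrier at ωB97M-V/def2-TZVP within 1.1 kcal/mol of its barrier at M06-2X/def2-TZVP plus the class's median: in the class itself that held for eight of ten or more of the steps. Taken as it is, this step's barrier at M06-2X/def2-TZVP misses the one at ωB97M-V/def2-TZVP by 2.2 kcal/mol; adding the median gives 58.8 kcal/mol and leaves 1.1 kcal/mol: within the allowance. This step belongs to the 182 steps counted.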